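All right, let us put the step on the board: `CC[C:1]1=[CH:5][CH2:9][S:7][CH:8]=[CH:3]1>>CC/[C:1]([CH:5]=[CH2:9])=[CH:3]/[CH:8]=[S:7]`.

We look at the ring on the left first, and it has six atoms. An ethyl group sits on C1, and no other ring atom carries a substituent. C5 and C3 flank C1, and each of them bears one hydrogen. C9 is a methylene carbon between C5 and S7, the one saturated carbon of the ring. S7 has C9 on one side and C8 on the other, and C8 bears one hydrogen.

Now we read along the open chain on the right. C9 is a methylene end, C5 stands next to it, C1 keeps the ethyl group, C3 and C8 come next, and S7 sits at the other end as a thiocarbonyl sulfur.

One bond breaks, and that is S7-C9. C9-C5 rises to a double bond. C1-C3 rises to a double bond. S7-C8 rises to a double bond. C5-C1 drops to a single bond. C3-C8 drops to a single bond.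

As drawn, from left to right, this step is a six-electron ring opening of a 2H-thiopyran, in which the bond from sulfur to the saturated ring carbon breaks, to an open-chain thiocarbonyl compound with a cis middle double bond.

What is open? How high does the saddle point stand above the ring? Where does the open chain lie relative to the ring? And what do other levels make of the same structures?

The saddle point and the minima on both sides were optimised at B3LYP-D3(BJ)/def2-SVP in the gas phase. Every other level here is a single point on those structures. What follows is electronic energy at B3LYP-D3(BJ)/def2-SVP in the gas phase, with each barrier counted from the reactant at its lowest located minimum, wherever nothing else is named.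

For the ring opening, the calculation finds a barrier of 23.7 kcal/mol at B3LYP-D3(BJ)/def2-SVP in the gas phase, in electronic energy, above the reactant at its lowest located minimum. The open chain comes with a reaction energy of 13.6 kcal/mol at B3LYP-D3(BJ)/def2-SVP in the gas phase, in electronic energy, between the reactant and the product, each at its lowest located minimum.

We keep the structures and turn to B3LYP/6-31G(d). The single point on the saddle point yields a barrier of 23.2 kcal/mol at B3LYP/6-31G(d)//B3LYP-D3(BJ)/def2-SVP in the gas phase, in electronic energy, above the reactant at its lowest located minimum. For the open chain we now have a reaction energy of 10.7 kcal/mol at B3LYP/6-31G(d)//B3LYP-D3(BJ)/def2-SVP in the gas phase, in electronic energy, between the reactant and the product, each at its lowest located minimum. Going from B3LYP-D3(BJ)/def2-SVP to B3LYP/6-31G(d)//B3LYP-D3(BJ)/def2-SVP, in electronic energy in the gas phase, moves the barrier, counted from the reactant at its lowest located minimum, by 0.5 kcal/mol: the two values count as about the same.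

The remaining name on the board is M06-2X/6-31G(d). On the same saddle point, this single point yields a barrier of 29.6 kcal/mol at M06-2X/6-31G(d)//B3LYP-D3(BJ)/def2-SVP in the gas phase, in electronic energy, above the reactant at its lowest located minimum. The open chain then comes with a reaction energy of 16.8 kcal/mol at M06-2X/6-31G(d)//B3LYP-D3(BJ)/def2-SVP in the gas phase, in electronic energy, between the reactant and the product, each at its lowest located minimum. Going from B3LYP-D3(BJ)/def2-SVP to M06-2X/6-31G(d)//B3LYP-D3(BJ)/def2-SVP, in electronic energy in the gas phase, raises the barrier, counted from the reactant at its lowest located minimum, by 5.9 kcal/mol.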